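`CNC(=O)[C@H]1C[C@@H:7]2[CH:9]=[CH:6][C@H:8]1[N:1]=[N:2]2`

What happens to this bridged azo compound in this step, and how high is the barrier?

Let us begin with what the drawing shows. C7 and C8 are the two bridgeheads of the bicycle, and each carries one nitrogen of the azo bridge: C7 holds N2, and C8 holds N1. C8 is also bonded to the ring carbon that bears the methylamide group. C7 is bonded to the ring methylene instead. Each bridgehead has one alkene carbon as a neighbour, C9 on C7 and C6 on C8, and these two alkene carbons are joined by the double bond of the ring.

Here is the step as drawn: `CNC(=O)[C@H]1C[C@@H:7]2[CH:9]=[CH:6][C@H:8]1[N:1]=[N:2]2>>CNC(=O)[C@H]1C[CH:7]=[CH:9][CH:6]=[CH:8]1.[N:2]#[N:1]`.

As drawn, from left to right, this step is a retro-Diels-Alder loss of dinitrogen from the bridged adduct of an azine and an alkene or allene.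

Two bonds break, C7-N2 and N1-C8. The bond between N1 and N2 is drawn double on the left and triple on the right. C7-C9 and C8-C6 are drawn single on the left and double on the right, and C6-C9 is drawn the other way round.

Now to what one might foresee from these structures. The forecaster assumed that the core of the bicycle was symmetric and that the two breaking bonds were equivalent. It reasoned that the remote amide group would have little effect on the azo carbons. From the structures one would expect both bonds to break together in a single stage, through one transition state with no intermediate. The forecaster judged the loss of nitrogen strongly exothermic, and it expected an early transition state that resembled the reactant. The forecaster also reasoned that the great stability of the departing nitrogen should keep the barrier down.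

Before we walk along the path, we need its terms. The setting, unless another is named: electronic energy, B3LYP-D3(BJ)/def2-SVP, the gas phase, with a barrier measured from the minimum at the reactant end of the path. The bond orders are of Wiberg's kind, in the IAO basis.

Now the overall shape of the path. The blind forecast that the path would run in one stage holds: the path runs in one stage.

Where does the transition state lie? The transition state comes at 27% of the stretch of the path in which the bonds change. Look at C7-N2 and N1-C8 there. The point at 27% of the stretch of the path in which the bonds change has an electronic energy at B3LYP-D3(BJ)/def2-SVP in the gas phase of 8.0 kcal/mol above the minimum at the reactant end of the path, with 1.81 Å for C7-N2 (bond order 0.59), 1.85 Å for N1-C8 (0.57).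

How far have the bonds come by that point? The blind forecast that the transition state would be early holds: judged by how far the bond changes have come at the transition state, 38% on average (under 40% early, over 60% late), the transition state is early; the per cent of the stretch says where it lies on the way, which is another measure.

And do C7-N2 and N1-C8 change together or one after the other? The blind forecast that the two bonds would change together along the path holds: along the path N1-C8 and C7-N2 change together. Bond by bond, C7-N2 has made half of its change by 35% of the stretch of the path in which the bonds change, and N1-C8 has made half of its change by 34% of that stretch.

How high is the transition state? The calculation puts it at a barrier of 11.4 kcal/mol at ωB97M-V/def2-TZVP//B3LYP-D3(BJ)/def2-SVP in the gas phase, in electronic energy, above the minimum at the reactant end of the path. Beside that stands a barrier of 8.0 kcal/mol at B3LYP-D3(BJ)/def2-SVP in the gas phase, in electronic energy, above the minimum at the reactant end of the path. The blind forecast of 30.0 kcal/mol for the barrier in electronic energy above the minimum at the reactant end of the path at B3LYP-D3(BJ)/def2-SVP in the gas phase turned out 22.0 kcal/mol too high.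

Then look again at C7-N2 and N1-C8. The point at 73% of the stretch of the path in which the bonds change has an electronic energy at B3LYP-D3(BJ)/def2-SVP in the gas phase of 12.7 kcal/mol below the minimum at the reactant end of the path, with 2.28 Å for C7-N2 (bond order 0.12), 2.31 Å for N1-C8 (0.12).

At 73% of that stretch the path is not yet at its end: the energy there lies 23.8 kcal/mol above the minimum at the product end of the path. The calculation gives a reaction energy of -36.5 kcal/mol at B3LYP-D3(BJ)/def2-SVP in the gas phase, in electronic energy, between the minima at the two ends of the path.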